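Start with what is drawn. The reactant is `C[c:3]1[nH][n:2][c:5](N)[c:8]1N`, a ring of five atoms that holds two adjacent nitrogens and three carbons; C3 carries the methyl group, C5 and C8 carry one amino group apiece. The product is `C[C:3]12N[N:2]1[C:5](N)=[C:8]2N`. What has to happen between the two drawings? N2 and C3 are unbonded in the reactant, with the nitrogen that bears hydrogen standing between them. In the product they are joined, so the new bond C3-N2 forms and closes a ring of three atoms inside the old ring. One bond forms and, as drawn, nothing breaks. The whole change reads `C[c:3]1[nH][n:2][c:5](N)[c:8]1N>>C[C:3]12N[N:2]1[C:5](N)=[C:8]2N`.

What can be said about the saddle point of such a closure before this molecule itself is treated? That takes relatives, and the sceptic asks at once which relatives, and by what right they are grouped.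

What makes these reactions one class: C3-N2 forms, and C8-C3 and C5-C8 and C5-N2 change their bond order; one reactant molecule; the RGD1 data set, computed anew at B3LYP-D3(BJ)/def2-SVP. Nothing else is shared by rule. The numbers of the class are counted over the 43 reactions of this class from the RGD1 data set that we have computed anew, each with a path of our own that joins its two ends.

The geometry comes next. How wide is the gap between the two closing atoms among these relatives? The spread runs from a 10th-percentile C3-N2 length of 1.82 Å at the transition states of the class to a 90th-percentile C3-N2 length of 1.91 Å. What does that say for the present molecule, when it is itself kept out of the count? On this point, the class card's estimate of 1.88 Å for C3-N2 at the transition state, made without this reaction, came out exactly right. The optimised saddle point itself has C3-N2 at 1.88 Å at the transition state. Where along the path does that point lie? According to the calculation, the transition state is central.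

Now the energies, and here a convention must be fixed ahead of the numbers: what follows is electronic energy at ωB97M-V/def2-TZVP on geometries from B3LYP-D3(BJ)/def2-SVP in the gas phase wherever nothing else is named, with each barrier counted from the minimum at the reactant end of the path.

How high is the climb among the relatives? The anchor is a median barrier of the class of 95.5 kcal/mol in electronic energy above the minimum at the reactant end of the path. Toward the easy end of the spread stands a 10th-percentile barrier of the class of 81.3 kcal/mol. What do the relatives pay between the two ends of the path? The count gives a median reaction energy of the class of 72.7 kcal/mol in electronic energy.

A median is a statistic and is not this reaction's barrier. How far can it be trusted as a stand-in? Testing the card on its own reactions yields a mean absolute error of 6.6 kcal/mol for the card's own estimate of the barrier in electronic energy (the median of the other members), each member left out in turn. How often does the stand-in land close? By the same count, for 23% of the members the left-out estimate lies within two kcal/mol of the calculated barrier.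

And for this molecule? Here the class card's estimate of 95.4 kcal/mol for the barrier in electronic energy above the minimum at the reactant end of the path at ωB97M-V/def2-TZVP//B3LYP-D3(BJ)/def2-SVP in the gas phase, made without this reaction, came out 0.1 kcal/mol too low. That figure is a statistic borrowed from the relatives and is itself a treatment of nothing in this molecule. What does the molecule's own path deliver? Between its end points the calculation finds a reaction energy of 72.4 kcal/mol in electronic energy between the minima at the two ends of the path at ωB97M-V/def2-TZVP//B3LYP-D3(BJ)/def2-SVP in the gas phase. Its saddle point stands at a barrier of 95.5 kcal/mol in electronic energy above the minimum at the reactant end of the path at ωB97M-V/def2-TZVP//B3LYP-D3(BJ)/def2-SVP in the gas phase.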